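`CO[C:4](=O)[C@@:7]1(C)[CH:2]=[CH:5][C:9](Br)=[CH:3]1`

The ring carbon C7 carries two groups, a methyl group and the methyl ester group, whose carbonyl carbon C4 is bonded to it. Its ring neighbour C3 bears a single hydrogen and is doubly bonded to C9, the carbon that holds the bromine. The reaction as drawn is `CO[C:4](=O)[C@@:7]1(C)[CH:2]=[CH:5][C:9](Br)=[CH:3]1>>CO[C:4](=O)[C@H:3]1[C:7](C)=[CH:2][CH:5]=[C:9]1Br`. The step drawn here, read from left to right, is a [1,5]-sigmatropic shift of an acyl group around a cyclopentadiene ring. C4-C7 breaks and C4-C3 forms. In the product, C3 holds the hydrogen and the ester group, while the methyl group stays on C7. C7-C2 rises to a double bond, and C9-C5 rises to a double bond. C3-C9 drops to a single bond, and C5-C2 drops to a single bond.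

How high is the barrier to this shift, what energy separates reactant from product, and how far do these numbers differ from one level of theory to another? The saddle point and the minima on both sides were optimised at B3LYP-D3(BJ)/def2-SVP; every other level named below is a single point on those structures. For the energies, here the level is B3LYP-D3(BJ)/def2-SVP in the gas phase, energies are told in electronic energy and a barrier is measured from the reactant at its lowest located minimum, save where something else is named. The calculation finds a 28.1 kcal/mol barrier in electronic energy above the reactant at its lowest located minimum at B3LYP-D3(BJ)/def2-SVP in the gas phase. Between the two ends of the step lies a reaction energy that comes to -4.3 kcal/mol in electronic energy between the reactant and the product, each at its lowest located minimum at B3LYP-D3(BJ)/def2-SVP in the gas phase.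

The basis set is the next thing to vary. With it exchanged, the calculation on the same geometries gives a 28.3 kcal/mol barrier in electronic energy above the reactant at its lowest located minimum at B3LYP-D3(BJ)/6-31G(d)//B3LYP-D3(BJ)/def2-SVP in the gas phase. Paired with this barrier is a reaction energy that comes to -4.2 kcal/mol in electronic energy between the reactant and the product, each at its lowest located minimum at B3LYP-D3(BJ)/6-31G(d)//B3LYP-D3(BJ)/def2-SVP in the gas phase. Set against B3LYP-D3(BJ)/def2-SVP, B3LYP-D3(BJ)/6-31G(d)//B3LYP-D3(BJ)/def2-SVP moves the barrier, counted from the reactant at its lowest located minimum, by 0.2 kcal/mol: the two values count as about the same; both barriers are in electronic energy in the gas phase.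

The next level keeps this basis set and leaves out the dispersion term. That calculation yields a 28.0 kcal/mol barrier in electronic energy above the reactant at its lowest located minimum at B3LYP/6-31G(d)//B3LYP-D3(BJ)/def2-SVP in the gas phase. Beside it stands a reaction energy that comes to -3.9 kcal/mol in electronic energy between the reactant and the product, each at its lowest located minimum at B3LYP/6-31G(d)//B3LYP-D3(BJ)/def2-SVP in the gas phase. Set against B3LYP-D3(BJ)/def2-SVP, B3LYP/6-31G(d)//B3LYP-D3(BJ)/def2-SVP moves the barrier, counted from the reactant at its lowest located minimum, by 0.1 kcal/mol: the two values count as about the same; both barriers are in electronic energy in the gas phase.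

A different functional on this basis set comes next. Here the calculation arrives at a 28.6 kcal/mol barrier in electronic energy above the reactant at its lowest located minimum at M06-2X/6-31G(d)//B3LYP-D3(BJ)/def2-SVP in the gas phase. Alongside it comes a reaction energy that comes to -3.0 kcal/mol in electronic energy between the reactant and the product, each at its lowest located minimum at M06-2X/6-31G(d)//B3LYP-D3(BJ)/def2-SVP in the gas phase. Set against B3LYP-D3(BJ)/def2-SVP, M06-2X/6-31G(d)//B3LYP-D3(BJ)/def2-SVP moves the barrier, counted from the reactant at its lowest located minimum, by 0.5 kcal/mol: the two values count as about the same; both barriers are in electronic energy in the gas phase.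

Two levels remain, and both use a further basis set. The first of them returns a 27.0 kcal/mol barrier in electronic energy above the reactant at its lowest located minimum at PBE0-D3(BJ)/def2-TZVP//B3LYP-D3(BJ)/def2-SVP in the gas phase. With that barrier goes a reaction energy that comes to -4.2 kcal/mol in electronic energy between the reactant and the product, each at its lowest located minimum at PBE0-D3(BJ)/def2-TZVP//B3LYP-D3(BJ)/def2-SVP in the gas phase. Set against B3LYP-D3(BJ)/def2-SVP, PBE0-D3(BJ)/def2-TZVP//B3LYP-D3(BJ)/def2-SVP lowers the barrier, counted from the reactant at its lowest located minimum, by 1.1 kcal/mol; both barriers are in electronic energy in the gas phase. The final level of the series delivers a 30.8 kcal/mol barrier in electronic energy above the reactant at its lowest located minimum at ωB97M-V/def2-TZVP//B3LYP-D3(BJ)/def2-SVP in the gas phase. Its counterpart for the whole step is a reaction energy that comes to -3.0 kcal/mol in electronic energy between the reactant and the product, each at its lowest located minimum at ωB97M-V/def2-TZVP//B3LYP-D3(BJ)/def2-SVP in the gas phase. Set against B3LYP-D3(BJ)/def2-SVP, ωB97M-V/def2-TZVP//B3LYP-D3(BJ)/def2-SVP raises the barrier, counted from the reactant at its lowest located minimum, by 2.7 kcal/mol; both barriers are in electronic energy in the gas phase.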